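`c1ccc(O[C@H:9]([O:4][CH:1]=[CH2:6])[CH:3]=[CH2:8])cc1`

The ring in which the bonds change has six members: C1, O4, C9, C3, C8 and C6. In the reactant `c1ccc(O[C@H:9]([O:4][CH:1]=[CH2:6])[CH:3]=[CH2:8])cc1` five of its six links are already there. C9 is an acetal carbon that carries a phenoxy group, the vinyloxy oxygen O4 and the vinyl group that begins at C3. O4 is joined to C1, and C1 carries the terminal methylene C6. The missing link lies between the two methylene ends, C6 and C8. In the product `c1ccc(O/[CH:9]=[CH:3]/[CH2:8][CH2:6][CH:1]=[O:4])cc1` this link exists, while O4 and C9 are no longer joined.

Read from the drawn structures, C6-C8 forms and O4-C9 breaks. Around them the multiple bonds shift by one place. C1-O4 rises to a double bond and gives the aldehyde. C9-C3 rises to a double bond and gives the enol ether that keeps the phenoxy group. C6-C1 drops to a single bond, and C3-C8 drops to a single bond. The phenyl ring takes no part in the list of changing bonds. At the saddle point the six reacting atoms form a boat.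

The drawing leaves several things open. Do the making of one bond and the breaking of the other run side by side, or does one go before the other? Where on the path does the transition state lie? How high is the barrier?

Two conventions are needed for what comes next. For the bonds, the bond orders are of Wiberg's kind, in the IAO basis and the charges are IAO charges. For the energies, the level is B3LYP-D3(BJ)/def2-SVP in the gas phase and the energies are given in electronic energy, unless something else is named; a barrier is counted from the minimum at the reactant end of the path.

The walk begins near the reactant end, and the two things to look at are the distance between the methylene carbons and the length of the acetal bond to O4. In the calculation, at 4% of the stretch of the path in which the bonds change the electronic energy at B3LYP-D3(BJ)/def2-SVP in the gas phase is 14.9 kcal/mol above the minimum at the reactant end of the path, with C6-C8 at 2.88 Å (bond order 0.02), O4-C9 at 1.56 Å (0.79).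

The next matter is the place of the saddle point on this scale. On the computed path, the transition state lies at 42% of the stretch of the path in which the bonds change. The calculation characterises the top of the path by a barrier of 26.1 kcal/mol in electronic energy above the minimum at the reactant end of the path at B3LYP-D3(BJ)/def2-SVP in the gas phase. A single-point treatment on the same geometry yields a barrier of 34.0 kcal/mol in electronic energy above the minimum at the reactant end of the path at ωB97M-V/def2-TZVP//B3LYP-D3(BJ)/def2-SVP in the gas phase. What is shown is a pair of values for one geometry; which of them stands closer to the truth is left open by the calculations themselves.

Beyond the saddle point the same two contacts are worth a second reading, now on the product side of the path. There, at 75% of the stretch of the path in which the bonds change the electronic energy at B3LYP-D3(BJ)/def2-SVP in the gas phase is 16.7 kcal/mol above the minimum at the reactant end of the path, with C6-C8 at 2.07 Å (bond order 0.66), O4-C9 at 2.36 Å (0.07).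

The question of sequence remains, and it can be put on the scale of the path by asking where each bond stands midway through its own change. For the bond being made, C6-C8 reaches half of its change at 64% of the stretch of the path in which the bonds change. For the bond being given up, O4-C9 reaches half of its change at 28% of that stretch. As to the form of the profile, the path has a single stage. On the sequence itself the computed bond orders give a plain statement: along the path O4-C9 changes before C6-C8.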